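The question is this: for the step `C1CC12[CH:5]=[CH:8][CH:4]=[CH:9]2.C[C:2]#[C:7]C#N>>C[C:2]1=[C:7](C#N)[C@H:9]2C3(CC3)[C@@H:5]1[CH:8]=[CH:4]2`, how high is the barrier, and how far does its number differ from level to level?

The answer starts from the structures. In the five-membered ring of `[CH:8]1=[CH:5]C2([CH:9]=[CH:4]1)CC2`, C5 and C9 are both bonded to the spiro carbon, which also belongs to the cyclopropane ring. C5 is double-bonded to C8, C9 is double-bonded to C4, and a single bond joins C8 and C4. In `C[C:2]#[C:7]C#N`, a triple bond joins C2 and C7; C2 carries a methyl group and C7 carries a cyano group.

As drawn, from left to right, this step is a Diels-Alder reaction with an alkyne as the dienophile.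

Two bonds form, C5-C2 and C9-C7. C8-C4 rises to a double bond, while C5-C8 and C4-C9 drop to single bonds. The triple bond between C2 and C7 becomes a double bond. In the product `C[C:2]1=[C:7](C#N)[C@@H:9]2[CH:4]=[CH:8][C@H:5]1C21CC1`, the spiro carbon bridges C5 and C9. At the saddle point, the reacting atoms form a ring of six atoms.

The saddle point and the minima on both sides were optimised at B3LYP-D3(BJ)/def2-SVP, and every other level here is a single point on those structures. Three things are open. How high is the barrier at the level of the geometries? What is the energy of the whole step? What do the single points give for each of these two numbers?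

Here the level is B3LYP-D3(BJ)/def2-SVP in the gas phase, energies are told in electronic energy and a barrier is measured from the separated molecules, save where something else is named. For the climb to the saddle point, the calculation finds a barrier of 15.4 kcal/mol above the separated molecules, in electronic energy at B3LYP-D3(BJ)/def2-SVP in the gas phase. For the whole step, it has a reaction energy of -31.5 kcal/mol between the separate, relaxed molecules of the two sides, in electronic energy at B3LYP-D3(BJ)/def2-SVP in the gas phase.

The first single point is M06-2X/def2-TZVP. Its climb comes out as a barrier of 21.3 kcal/mol above the separated molecules, in electronic energy at M06-2X/def2-TZVP//B3LYP-D3(BJ)/def2-SVP in the gas phase. For the whole step, this single point yields a reaction energy of -28.3 kcal/mol between the separate, relaxed molecules of the two sides, in electronic energy at M06-2X/def2-TZVP//B3LYP-D3(BJ)/def2-SVP in the gas phase. Now the shift: with B3LYP-D3(BJ)/def2-SVP as the reference, M06-2X/def2-TZVP//B3LYP-D3(BJ)/def2-SVP gives a barrier, counted from the separated molecules, that is 5.9 kcal/mol higher, in electronic energy in the gas phase.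

The second single point is ωB97X-D/def2-TZVP. Here the computed climb is a barrier of 22.0 kcal/mol above the separated molecules, in electronic energy at ωB97X-D/def2-TZVP//B3LYP-D3(BJ)/def2-SVP in the gas phase. The whole step stands at a reaction energy of -32.6 kcal/mol between the separate, relaxed molecules of the two sides, in electronic energy at ωB97X-D/def2-TZVP//B3LYP-D3(BJ)/def2-SVP in the gas phase. Against the same reference, the shift is as follows: with B3LYP-D3(BJ)/def2-SVP as the reference, ωB97X-D/def2-TZVP//B3LYP-D3(BJ)/def2-SVP gives a barrier, counted from the separated molecules, that is 6.6 kcal/mol higher, in electronic energy in the gas phase.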